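The question is how high the barrier is for the step `C[NH:4][CH:9](C)[CH:3](C)[CH:8]=[O:5]>>C/[CH:3]=[CH:8]\[OH:5].C/[N:4]=[CH:9]/C` and what its transition state looks like.

The forecaster could see the structures and the bonds that change, and it saw no number of the calculation. In the reactant `C[NH:4][CH:9](C)[CH:3](C)[CH:8]=[O:5]`, N4 carries H4 and a methyl group and is bonded to C9. C9 bears a methyl group and is bonded to C3, and C3 bears a methyl group and is bonded to C8, the aldehyde carbon with its double bond to O5. O5-H4 forms, N4-H4 breaks and C9-C3 breaks. C9-N4 rises to a double bond, C8-C3 rises to a double bond and C8-O5 drops to a single bond. The reacting atoms N4, H4, O5, C8, C3 and C9 form a ring of six atoms at the transition state, and the products are the enol `C/C=C\O` and the imine `C/C=N/C`.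

The forecaster reasoned that the step would be a retro-ene fragmentation with all six ring atoms moving together. It argued that the weak nitrogen-hydrogen bond would make this case easier than an all-carbon one, and that the nitrogen would push electron density into the breaking bond. The forecaster reasoned that an enol among the products, in place of a carbonyl compound, would work the other way and make the reaction cost energy. For the geometry, the forecaster expected C9-C3 to stretch past the bonding range, since bond breaking at carbon should be the demanding part. The forecaster pictured H4 roughly midway between N4 and O5. The forecaster concluded that a hydrogen near its midpoint and a partly broken carbon-carbon bond would put the transition state centrally on the path.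

Now the energies. Energies are given in electronic energy at ωB97M-V/def2-TZVP//B3LYP-D3(BJ)/def2-SVP in the gas phase, unless something else is named, and a barrier is counted from the minimum at the reactant end of the path. For the whole step the calculation has a 12.6 kcal/mol reaction energy in electronic energy between the minima at the two ends of the path at ωB97M-V/def2-TZVP//B3LYP-D3(BJ)/def2-SVP in the gas phase. The climb to the saddle point comes out as a barrier in electronic energy above the minimum at the reactant end of the path at ωB97M-V/def2-TZVP//B3LYP-D3(BJ)/def2-SVP in the gas phase that comes to 36.9 kcal/mol. The blind forecast of 36.0 kcal/mol for the barrier in electronic energy above the minimum at the reactant end of the path at ωB97M-V/def2-TZVP//B3LYP-D3(BJ)/def2-SVP in the gas phase lies 0.9 kcal/mol under the calculated value and counts as a hit.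

Next, the geometry of the ring. The bond that H4 leaves starts from N4-H4 measuring 1.02 Å at the reactant end of the path and reaches N4-H4 measuring 1.15 Å at the transition state. The new bond on oxygen ends the path with O5-H4 measuring 0.99 Å at the product end of the path, and the saddle point has O5-H4 measuring 1.39 Å at the transition state. The forecast of 1.35 Å for O5-H4 is 0.04 Å shorter than the calculated value and counts as a hit. The bond that splits the molecule in two starts from C9-C3 measuring 1.57 Å at the reactant end of the path and stands at C9-C3 measuring 2.61 Å at the transition state. The forecast of 2.15 Å for C9-C3 is 0.46 Å shorter than the calculated value.

Bond orders are Wiberg bond orders in the IAO basis and charges are IAO charges, at B3LYP-D3(BJ)/def2-SVP. Around the hydrogen, the optimised saddle point has an O5-H4 bond order of 0.28 at the transition state and an N4-H4 bond order of 0.60. The skeleton shows a C9-C3 bond order of 0.20, a C9-N4 bond order of 1.56 and a C8-C3 bond order of 1.54, and the carbonyl group keeps a C8-O5 bond order of 1.34. Oxygen carries a charge of -0.39 e on O5 at the reactant end of the path and then a charge of -0.54 e on O5 at the transition state. Nitrogen carries a charge of -0.40 e on N4 at the reactant end of the path and then a charge of -0.24 e on N4 at the transition state. The atom C3 carries a charge of -0.16 e on C3 at the reactant end of the path and then a charge of -0.24 e on C3 at the transition state.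

The last question is where the saddle point lies on the path. Along the path the bonds change in one stage. Along the path C9-C3 changes before O5-H4, and along the path C9-C3 changes before N4-H4. C9-C3 has covered 79% of the way to its product bond order at the transition state. O5-H4 has covered 37% of the way to its product bond order, and N4-H4 has covered 39% of the way to its product bond order. The three forming and breaking bonds have made 52% of their change in bond order on average. The blind forecast that the transition state would be central holds: the saddle point is central.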